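`Fc1cc(F)cc([C@@H:5]2[CH2:6][CH:7]=[N:8]2)c1`

On C5 of the reactant stand one hydrogen and a phenyl ring carrying two fluorine atoms, each meta to the ring carbon joined to C5. C6, bonded to C5 and to C7, is a methylene carbon with its two hydrogens. C7 bears one hydrogen and is doubly bonded to N8, and N8 is bonded to C7 and C5 alone. The phenyl ring is thus the one substituent on the reacting atoms, and it stands directly on C5. The molecule is `Fc1cc(F)cc([C@@H]2CC=N2)c1`. Its ring has four members, three carbons and one nitrogen, and two of those carbons are saturated. The carbon that bears the phenyl ring is a stereocentre as drawn.

The reaction as drawn is `Fc1cc(F)cc([C@@H:5]2[CH2:6][CH:7]=[N:8]2)c1>>Fc1cc(F)cc(/[CH:5]=[N:8]/[CH:7]=[CH2:6])c1`. The ring opens as C6-C5 breaks. C6-C7 rises to a double bond. N8-C5 rises to a double bond. C7-N8 drops to a single bond.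

The product is `[CH2:6]=[CH:7]/[N:8]=[CH:5]/c1cc(F)cc(F)c1`, an open chain in which C5, N8, C7 and C6 stand in that order. The phenyl ring remains on C5, and the two fluorine atoms keep their places on it. C5 now carries that ring and one hydrogen and is doubly bonded to N8, and its stereocentre is gone. N8 stands between C5 and C7 in the chain, still with neither hydrogen nor substituent. C7 keeps its one hydrogen, and C6 ends the chain as a terminal methylene group. Across the double bond at C5, the phenyl ring and C7 lie on opposite sides, which is the (E) form.

For this reaction's class there is a card, counted over 46 reactions that we computed ourselves; as drawn, each is a four-electron ring opening of a 1-azetine, and each has a path that joins its two ends; all of them are computed here along the path that forms the new carbon-nitrogen double bond in the (E) form, and start from a 1-azetine with a group at position 4, the saturated carbon on nitrogen. The level is ωB97M-V/def2-TZVP//B3LYP-D3(BJ)/def2-SVP in the gas phase, the energies are electronic, and a barrier counts from the minimum at the reactant end of the path. The card's barriers have a median of 30.6 kcal/mol; eight of ten lie between 26.7 kcal/mol and 34.4 kcal/mol. Tried on its own members, each left out in turn, the median of the others misses the calculated barrier by 2.3 kcal/mol on the mean; 59% of these estimates lie within two kcal/mol. Left out in its turn, this reaction is given 30.6 kcal/mol. Calculated, the barrier is 30.7 kcal/mol. This barrier lies inside the span in which eight of ten of the card's barriers lie. The estimate missed by 0.1 kcal/mol, too low; that is smaller than the card's mean error of 2.3 kcal/mol. At the saddle point, for C6-C5 eight of ten of the card's reactions have 2.06 Å to 2.11 Å, the card estimates 2.09 Å, and the calculation gives 2.10 Å. By how far its bonds have changed, this is a central transition state.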